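`N#CC[C:8]#[N+:3][S-:7].CO/[CH:5]=[CH:4]/C=O`

The bonds at stake, C8-C4, S7-C5, C8-N3 and C4-C5, are read off this reaction: `N#CC[C:8]#[N+:3][S-:7].CO/[CH:5]=[CH:4]/C=O>>CO[C@@H:5]1[S:7][N:3]=[C:8](CC#N)[C@H:4]1C=O`. The step drawn here, read from left to right, is a 1,3-dipolar cycloaddition of a nitrile sulfide to an alkene.

What does the nitrile sulfide bring? In `N#CC[C:8]#[N+:3][S-:7]` the chain runs from a cyano group through a methylene carbon to C8. C8 is triple-bonded to N3, and N3 is bonded to the terminal sulfur, S7. N3 carries the formal positive charge and S7 the formal negative charge. The cyanomethyl group on C8 is the one substituent of this molecule.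

What does the alkene bring? In `CO/[CH:5]=[CH:4]/C=O` the carbon-carbon double bond is C4-C5, with one hydrogen on each of its carbons. C5 carries a methoxy group, joined through oxygen. C4 carries a formyl group.

Which atom meets which? The carbon end of the nitrile sulfide goes to the formyl-bearing carbon of the alkene: C8-C4 forms. The sulfur end goes to the methoxy-bearing carbon: S7-C5 forms.

What becomes of the bonds already there? C4-C5 drops to a single bond. C8-N3, a triple bond in the nitrile sulfide, stands as a double bond in the product. No bond breaks.

What is new in the product? `CO[C@@H:5]1[S:7][N:3]=[C:8](CC#N)[C@H:4]1C=O` holds a five-membered ring of one sulfur, one nitrogen and three carbons, and the formal charges are gone. C5 now bears the methoxy group, a hydrogen, S7 and C4. C4 bears the formyl group, a hydrogen, C8 and C5. Both are drawn as stereocentres. C8 keeps its cyanomethyl group.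

Gas phase, electronic energies, barriers from the complex of the two partners; the geometries come from B3LYP-D3(BJ)/def2-SVP. The barriers here count from the complex to which the two molecules first bind: at B3LYP-D3(BJ)/def2-SVP it lies 12.5 kcal/mol below them, and from them the barrier would read -2.3 kcal/mol, a negative number. The depth of the complex is no sharp number here: in a double-zeta basis close partners borrow each other's basis functions, and that lowers both the complex and the transition state by a few kcal/mol against the separated molecules.

From B3LYP-D3(BJ)/def2-SVP to B3LYP-D3(BJ)/def2-TZVP this step's barrier goes from 10.2 kcal/mol to 11.0 kcal/mol: by +0.8 kcal/mol. For that change the class's median is +0.7 kcal/mol over 667 steps computed alike; eight of ten lie between +0.1 kcal/mol and +1.1 kcal/mol; this step lies inside that span. A next step of this class computed alike: its barrier at B3LYP-D3(BJ)/def2-SVP plus the class's median, give or take 0.6 kcal/mol, is what to expect at B3LYP-D3(BJ)/def2-TZVP: it held in eight of ten or more of these steps. For this step the sum is 10.9 kcal/mol and the barrier at B3LYP-D3(BJ)/def2-TZVP 11.0 kcal/mol: 0.1 kcal/mol apart, within the allowance; without the median added the miss is 0.8 kcal/mol; this step is one of the 667 steps counted.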